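Question: which bonds change in the step `N#CC[C:8](CC#N)=[S+:9][O-:1].C[C:3]#[C:4]Br>>C[C:3]1=[C:4](Br)[O:1][S:9][C:8]1(CC#N)CC#N`, and how far and which way is its reaction energy corrected between two kinds of energy?

The ring of atoms in which the bonds change has five members, in the order C8, S9, O1, C4, C3. As drawn, from left to right, this step is a 1,3-dipolar cycloaddition of a sulfine (a thiocarbonyl oxide) to an alkyne. On the left stands `N#CC[C:8](CC#N)=[S+:9][O-:1]`, an open-chain molecule in which C8 is doubly bonded to S9, S9 carries a formal positive charge, and O1, singly bonded to S9, carries a formal negative charge. Two cyanomethyl groups sit on C8. Its partner is `C[C:3]#[C:4]Br`, an alkyne whose triple bond joins C3 and C4, with a methyl group on C3 and a bromine atom on C4. On the right stands one molecule, `C[C:3]1=[C:4](Br)[O:1][S:9][C:8]1(CC#N)CC#N`, with the five atoms closed into a ring and no formal charge on S9 or O1. Two bonds are new on this side: C8-C3 forms between the sulfine carbon and the alkyne carbon that bears the methyl group, and O1-C4 forms between the oxygen and the alkyne carbon that bears the bromine atom. No bond between labelled atoms is gone as drawn. C8-S9 drops to a single bond, and C3-C4, triple in the alkyne, is double in the ring. C8 is saturated on the product side.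

Both reaction energies are differences between the separate, relaxed molecules of the two sides, product side less reactant side; energies, geometries and harmonic frequencies alike come from B3LYP-D3(BJ)/def2-SVP, gas phase; the class is one in which two molecules become one; 298.15 K, every species an ideal gas at 1 atm. In electronic energy the reaction energy is -65.6 kcal/mol, in free energy -49.3 kcal/mol: this step's correction comes to +16.3 kcal/mol. The entropy term alone comes to +13.8 kcal/mol: the product is one molecule where two moved and turned freely, and that motion is now vibration; the rest of the correction, +2.5 kcal/mol, is zero-point energy and thermal enthalpy. Whatever the class, over 22,021 computed steps in which two molecules become one, the largest with 28 non-hydrogen atoms, the middle one of the corrections is +18.1 kcal/mol; four in five stay between +16.1 kcal/mol and +19.7 kcal/mol; where no class is known, add 18.1 kcal/mol to the electronic reaction energy and keep a margin of 2.0 kcal/mol. That count is mostly of cycloadditions, though, and a whole class of any kind can lie outside its margin, often at about 15 kcal/mol. Among 679 counted steps of this class the median correction is +17.8 kcal/mol; +16.3 kcal/mol to +19.2 kcal/mol holds four in five; this step's own correction lies at the lower end of that range. The finer rule puts the reaction energy in free energy of a further step of the class at its electronic reaction energy plus 17.8 kcal/mol, margin 1.5 kcal/mol (how far that range reaches from its median); a margin here is on the correction alone, not on the reaction energy's own accuracy. For this step the coarser estimate is -47.5 kcal/mol, the computed value -49.3 kcal/mol: 1.8 kcal/mol away, inside the coarser rule's margin of 2.0 kcal/mol. The class's rule yields -65.6 kcal/mol plus 17.8 kcal/mol, that is -47.8 kcal/mol, and leaves 1.5 kcal/mol to the computed -49.3 kcal/mol: inside the class's margin of 1.5 kcal/mol; on this step the class's rule is the closer of the two. Oxidised sulfur needs a larger basis than def2-SVP. With the geometries unchanged, a better level, ωB97M-V/def2-TZVP, gives this step an electronic reaction energy of -55.5 kcal/mol.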